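`[CH:7]#[N+:6][O-:9].O=C1CCC[C:5](Cl)=[CH:4]1>>O=C1CCC[C@:5]2(Cl)[CH:7]=[N:6][O:9][C@H:4]12`

`Br[C:7]#[N+:6][O-:9].O=C1CCC[C:5](Cl)=[CH:4]1>>O=C1CCC[C@@:5]2(Cl)[C:7](Br)=[N:6][O:9][C@@H:4]12`

The two reactions drawn here belong to one class: read from left to right, each is a 1,3-dipolar cycloaddition of a nitrile oxide to an alkene.

The hydrogen member and the bromo member share one alkene, a cyclohexenone: a six-membered carbon ring with a ketone carbonyl, whose ring double bond C5-C4 stands next to that carbonyl. C4 bears a hydrogen and is bonded to the carbonyl carbon; C5 bears a chlorine atom and is bonded to a ring methylene. They also share the reacting chain of the nitrile oxide, C7, N6 and O9, with a triple bond C7-N6, a positive formal charge on N6 and a negative one on O9. In each reaction two new bonds form, C7-C5 and O9-C4, and no bond breaks as drawn. C5-C4 drops to a single bond, and C7-N6 becomes a double bond. The one change lies in the nitrile oxide: the hydrogen member carries hydrogen on C7, the bromo member carries bromine there. The varied group sits directly on a reacting atom, C7, which is one end of the new bond C7-C5. Each product is bicyclic: the six-membered ketone ring is fused along C5-C4 to a new five-membered ring of C5, C7, N6, O9 and C4, with a double bond C7-N6. C5 keeps its chlorine, and the product of the bromo member keeps bromine on C7.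

The two barriers have the same kind of zero: the separated molecules; every barrier below is computed at B3LYP-D3(BJ)/def2-SVP in the gas phase; each structure is optimised at B3LYP-D3(BJ)/def2-SVP, and the harmonic frequencies are computed on it at the same level; at 1.0 kcal/mol or less a gap counts as too close to call; 298.15 K and 1 atm, ideal gas, are the conditions of the free energies; from two separated molecules a barrier in free energy also counts the free motion that is lost when the two move as one at the saddle point, which the electronic energy leaves out.

The hydrogen member comes to a barrier of 14.1 kcal/mol in electronic energy, the bromo member to one of 11.4 kcal/mol; the bromo member's is the lower by 2.7 kcal/mol.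

In free energy, the hydrogen member has a barrier of 26.6 kcal/mol and the bromo member one of 24.4 kcal/mol; the gap is 2.2 kcal/mol, and the lower barrier is the bromo member's.

The change from electronic energy to free energy moves the hydrogen member's barrier by +12.5 kcal/mol and the bromo member's by +13.0 kcal/mol; the bromo member's barrier less the hydrogen member's makes a gap of -2.7 kcal/mol before the change and of -2.2 kcal/mol after, a move of 0.5 kcal/mol.

Among 781 counted pairs that 884 reactions of the class form, the median size of a barrier's move is 13.0 kcal/mol, that of a gap's move 0.4 kcal/mol; 0.8 kcal/mol or less is the move of eight gaps in ten; the order that is called in electronic energy, in 445 pairs, stands in free energy in 367, is turned round in none and is too close to call in 78; the count takes in this pair too.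

With a further pair of the class in view, carry the gap over from electronic energy to free energy unchanged and allow 0.8 kcal/mol, which covers eight cases of ten; the barriers themselves move at least twice as far: 13.0 kcal/mol in the median against 0.4 kcal/mol; how true the harmonic treatment is lies outside these numbers.

Here the gap moves by 0.5 kcal/mol, which is within the allowance of 0.8 kcal/mol; the bromo member has the lower barrier in electronic energy and in free energy alike: the order holds.

How often such an estimate holds was counted on some computed cases of the class; for further cases it may hold less often.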